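Look first at what sits on the reacting atoms. In `C[C:1]#[N+:8][O-:3]` the carbon C1 carries a methyl group and is joined through N8 to the oxygen O3, which bears the formal negative charge. In `COC[CH:2]=[CH2:4]` the alkene carbon C2 carries a methoxymethyl group, and C4 is a plain methylene end. Which bonds must be made? C1-C2 forms and O3-C4 forms, and the product `COC[C@@H:2]1[C:1](C)=[N:8][O:3][CH2:4]1` holds a ring of five atoms.

How high would you put the climb from the drawings alone? The forecaster reasoned that the methoxymethyl group does not conjugate with the alkene, so that the barrier should lie near that of a simple alkene. It thought that the linear partner would pay little to bend. The methyl group on C1 was expected to nudge the barrier slightly up. For the reaction energy, the forecaster argued that two pi bonds are traded for two sigma bonds, so that much energy should be released.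

Now you need a convention: the level is ωB97M-V/def2-TZVP//B3LYP-D3(BJ)/def2-SVP in the gas phase and the energies are given in electronic energy, unless something else is named; a barrier is counted from the separated molecules. For this saddle point the calculation finds a barrier of 13.6 kcal/mol in electronic energy above the separated molecules at ωB97M-V/def2-TZVP//B3LYP-D3(BJ)/def2-SVP in the gas phase. On the height: the blind forecast of 13.0 kcal/mol for the barrier in electronic energy above the separated molecules at ωB97M-V/def2-TZVP//B3LYP-D3(BJ)/def2-SVP in the gas phase was 0.6 kcal/mol too low, which counts as a hit. Across the whole step you get a -48.9 kcal/mol reaction energy in electronic energy between the separate, relaxed molecules of the two sides at ωB97M-V/def2-TZVP//B3LYP-D3(BJ)/def2-SVP in the gas phase. The blind forecast of -45.0 kcal/mol for the reaction energy in electronic energy between the separate, relaxed molecules of the two sides at ωB97M-V/def2-TZVP//B3LYP-D3(BJ)/def2-SVP in the gas phase was 3.9 kcal/mol too high.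

Is that one barrier the only honest number? Walk through the kinds of energy. With the vibrations' lowest level included you have a barrier of 14.7 kcal/mol in electronic energy with zero-point energy above the separated molecules at ωB97M-V/def2-TZVP//B3LYP-D3(BJ)/def2-SVP in the gas phase. Next comes a barrier of 14.1 kcal/mol in enthalpy above the separated molecules at ωB97M-V/def2-TZVP//B3LYP-D3(BJ)/def2-SVP in the gas phase. The free energy of activation is the free energy of the saddle point counted from that of the chosen zero. In its plainest form it appears as a barrier of 26.1 kcal/mol in free energy (harmonic, 1 atm) above the separated molecules at ωB97M-V/def2-TZVP//B3LYP-D3(BJ)/def2-SVP in the gas phase. Change the standard state and the same saddle point shows a barrier of 24.2 kcal/mol in free energy (harmonic, 1 M) above the separated molecules at ωB97M-V/def2-TZVP//B3LYP-D3(BJ)/def2-SVP in the gas phase. Treat the low modes differently and you read a barrier of 24.8 kcal/mol in free energy (low modes after Grimme, 1 M) above the separated molecules at ωB97M-V/def2-TZVP//B3LYP-D3(BJ)/def2-SVP in the gas phase.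

From where do you count? The two partners can form a complex on the way in, and from that zero the step has a barrier of 20.0 kcal/mol in electronic energy above the complex of the two partners at ωB97M-V/def2-TZVP//B3LYP-D3(BJ)/def2-SVP in the gas phase.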